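How far along its path does the saddle point of the step `C[N:2]1[C:1](=[O:4])[C:7](=O)[CH:8]=[C:6]1c1ccccc1Cl>>C/[N:2]=[C:6](\c1ccccc1Cl)[CH:8]=[C:7]=O.[C-:1]#[O+:4]` lie, and where does that place it among the steps of its class?

The bonds to be broken are N2-C1 and C1-C7, the two ring bonds that hold C1 in place. Between atoms that were apart, none forms, and the remaining changes all lie in bonds already present. The starting molecule, `CN1C(=O)C(=O)C=C1c1ccccc1Cl`, is a five-membered ring of one nitrogen and four carbons, and this one molecule goes to two. As drawn, from left to right, this step is a loss of carbon monoxide from a pyrrole-2,3-dione to an imidoylketene.

In the reactant, C1 carries O4 as a carbonyl group and is bonded to N2 and C7. C7 carries its own carbonyl oxygen, and the two carbonyl carbons stand side by side in the ring. N2 carries a methyl group and is also bonded to C6. C6 carries a phenyl ring with a chlorine on the ring carbon next to the point of attachment, and C6 is doubly bonded to C8. C8 carries one hydrogen and links C6 to C7.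

Once N2-C1 and C1-C7 are lost, C1 and O4 leave as `[C-:1]#[O+:4]`, and C1-O4 rises from the double bond of the ring carbonyl group to the triple bond of carbon monoxide. What remains is the open chain `C/[N:2]=[C:6](\c1ccccc1Cl)[CH:8]=[C:7]=O`, which runs from N2 through C6 and C8 to C7. In this chain N2-C6 rises to a double bond, C8-C6 drops to a single bond, and C7-C8 rises to a double bond. C7 is now the central carbon of the ketene, doubly bonded to both C8 and its oxygen. The methyl group remains on N2, the chlorinated phenyl ring on C6 and the hydrogen on C8. Of the atoms at the two breaking bonds, N2 bears the methyl group and C7 bears its carbonyl oxygen, while C6, the ring carbon next to N2, bears the chlorinated phenyl ring.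

A bond's progress is the share made of its change in Wiberg bond order from end to end of the path; the energies, electronic, in the gas phase, at B3LYP-D3(BJ)/def2-SVP, count from the minimum at the reactant end of the path. The step has a barrier of 44.8 kcal/mol and a reaction energy of +37.2 kcal/mol. At the saddle point N2-C1 measures 2.08 Å (bond order 0.33) and C1-C7 measures 2.29 Å (bond order 0.24). The 182 steps of its class, computed alike, have a median of 74% for how far the two breaking bonds have come at the saddle point, and eight of ten lie between 71% and 77%; here it is 73% on the mean: this step lies inside that span. Cut in two at their median reaction energy, +37.8 kcal/mol, these steps part so: the less uphill half has its saddle points at a median of 73%, the other half at 75%: in this class the bonds have come less far at the saddle points of the less uphill steps; this step is of the less uphill half. Beside two other classes computed alike, from the most downhill on, each with its median reaction energy and the median of how far the bonds have come at its saddle points: 95 steps of the kind a 1,5-electrocyclisation of a C-vinyl azomethine ylide: -40.9 kcal/mol, 31%; 151 steps of the kind a transfer of two hydrogens from an amine borane to a carbonyl group: -16.4 kcal/mol, 38%; this step's own class, 182 steps: +37.8 kcal/mol, 74%. In this step's class the bonds have come within 3 points of the class's median in eight of ten or more of the steps: so much to allow for on a next step of the class; less far the less uphill that next step is. With the geometries unchanged, a better level, ωB97M-V/def2-TZVP, gives this step a reaction energy of +28.4 kcal/mol. At ωB97M-V/def2-TZVP the median reaction energy for this step's class would be about +29 kcal/mol in place of +37.8 kcal/mol.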